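I begin with what the forecaster could see. It had the drawn structures, the list of bonds that change, the level and the medium. It had no number from any calculation.

Let me read the structures myself. The reactant is `C=[C:5](N)[N:7](N)/[C:8](N)=[N:9]/N` and the product is `C=[C:5](N)[N:9](N)/[C:8](N)=[N:7]\N`. C5 is a vinylic carbon that carries an amino group. In the reactant it sits on N7. In the product it sits on N9. C8 stands between the two nitrogens and carries an amino group of its own. N7 and N9 each carry an amino group as well. Four bonds are involved. C5-N9 forms. N7-C5 breaks. N7-C8 rises to a double bond. C8-N9 drops to a single bond. The reacting atoms C5, N7, C8 and N9 form a ring of four atoms at the transition state.

Now the forecast. The forecaster reasoned that both sides share one constitution and differ only in the geometry about the carbon-nitrogen double bond. It reasoned that the step should therefore cost or release almost nothing, and that the transition state should be central. The forecaster argued that a four-membered ring would give poor orbital overlap, so the shift of an unsaturated carbon should be costly. It thought the amino group on C5 and the neighbouring double bond would let C5 tolerate partial positive character. It thought the amino groups on the nitrogens and on C8 would make the receiving nitrogen a good nucleophile. The forecaster concluded that these helps would ease the step but that the barrier would stay high. On geometry, it expected both changing bonds to C5 to be stretched to one common length. It expected the amino groups to keep C5 bonded on both sides.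

Now the calculation. I commit to geometry before energy. The saddle point shows C5-N9 at 1.79 Å and N7-C5 at 1.80 Å at the transition state. I need a convention for bonding: charges are IAO charges and bond orders are Wiberg bond orders in the IAO basis, at B3LYP-D3(BJ)/def2-SVP on the data set's geometries. The calculation gives a bond order of 0.54 for C5-N9 at the transition state and a bond order of 0.53 for N7-C5. On how far each has come: C5-N9 has made 52% of its change in bond order, and N7-C5 has made 48% of its change in bond order. The two ring bonds at C8 come out with a bond order of 1.41 for N7-C8 and a bond order of 1.23 for C8-N9. The migrating carbon appears as C5 with a charge of 0.26 e.

Next the energies, and a convention for them: what follows is electronic energy at B3LYP-D3/TZVP in the gas phase wherever nothing else is named, with each barrier counted from the reactant as the data set optimised it on its own. The energies are the RGD1 data set's own, at B3LYP-D3/TZVP; the set assigned the saddle point to this reaction with a trained classifier and reports no path followed from it at a DFT level; bond orders and charges are ours, at B3LYP-D3(BJ)/def2-SVP on the data set's geometries. The calculation gives a 51.3 kcal/mol barrier in electronic energy at B3LYP-D3/TZVP in the gas phase (above the reactant as the data set optimised it on its own). Between the two sides it gives a reaction energy of 0.0 kcal/mol in electronic energy at B3LYP-D3/TZVP in the gas phase (between the molecules of the two sides, each as the data set optimised it on its own). For the way back it gives a reverse barrier of 51.3 kcal/mol in electronic energy at B3LYP-D3/TZVP in the gas phase (above the product as the data set optimised it on its own).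

Now the verdicts, one at a time. On the height: the blind forecast of 40.0 kcal/mol for the barrier in electronic energy at B3LYP-D3/TZVP in the gas phase (above the reactant as the data set optimised it on its own) came out 11.3 kcal/mol too low. On the position of the saddle point: the blind forecast that the transition state would be central holds: the saddle point is central. On the forming bond: the blind forecast of 2.05 Å for C5-N9 at the transition state came out 0.26 Å too long. On the breaking bond: the forecast of 2.05 Å for N7-C5 came out 0.25 Å too long.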